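Start with what sits on the reacting atoms in `C[C:9](/[N:6]=[CH:5]/C)=[C:1](O)O`. C1 carries two hydroxyl groups and is drawn with a double bond to C9. C9 bears a methyl group and is singly bonded to N6. N6 is drawn with a double bond to C5, and C5 holds a methyl group and a hydrogen. The four atoms make a chain, C1, C9, N6, C5, with a double bond at each end of it. In the product `C[C:9]1=[N:6][CH:5](C)[C:1]1(O)O` the two chain ends are joined, so a ring of four atoms closes. C1-C5 forms as a new bond. C1-C9 drops to a single bond, C9-N6 rises to a double bond, and C5-N6 drops to a single bond. No bond breaks outright, and the reacting atoms at the transition state make up that same ring of four.

What would one expect from the drawings alone? The forecaster reasoned that an open conjugated chain is given up here for a small ring. It reasoned that this trade should cost energy overall. The forecaster concluded that the transition state should then look like the product, with the two chain ends brought close to bonding distance, and so it expected a late one. For the height of the climb, the forecaster thought of the closure of an all-carbon chain of the same kind to its four-membered ring. It reasoned that the nitrogen, the methyl groups and the hydroxyl groups should shift that value only slightly. The forecaster pictured the motion as a single twist of the chain ends with bond formation along the way, so it expected one stage through one transition state.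

Now to the path itself, walked from the open chain toward the ring. Two conventions come in here: the level is B3LYP-D3(BJ)/def2-SVP in the gas phase and the energies are given in electronic energy, unless something else is named; a barrier is counted from the minimum at the reactant end of the path, and bond orders are Wiberg bond orders in the IAO basis.

The thing to watch is the gap between the two chain ends. On the reactant side of the summit, at 27% of the stretch of the path in which the bonds change the electronic energy at B3LYP-D3(BJ)/def2-SVP in the gas phase is 35.4 kcal/mol above the minimum at the reactant end of the path, with C1-C5 at 2.35 Å (bond order 0.23).

Where is the top, and how high is it? The calculation gives a barrier of 40.1 kcal/mol in electronic energy above the minimum at the reactant end of the path at B3LYP-D3(BJ)/def2-SVP in the gas phase. On the same geometry it also gives a barrier of 38.8 kcal/mol in electronic energy above the minimum at the reactant end of the path at ωB97M-V/def2-TZVP//B3LYP-D3(BJ)/def2-SVP in the gas phase. On the height: the blind forecast of 42.0 kcal/mol for the barrier in electronic energy above the minimum at the reactant end of the path at B3LYP-D3(BJ)/def2-SVP in the gas phase came out 1.9 kcal/mol too high, which counts as a hit.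

As for the place of the summit, the transition state comes at 44% of the stretch of the path in which the bonds change. On that position: the blind forecast that the transition state would be late does not hold: judged by how far the bond changes have come, the transition state is central.

Past the summit, look again at the new bond across the ring. There, at 74% of the stretch of the path in which the bonds change the electronic energy at B3LYP-D3(BJ)/def2-SVP in the gas phase is 29.8 kcal/mol above the minimum at the reactant end of the path, with C1-C5 at 1.84 Å (bond order 0.79).

One question is left, the number of stages in the closure. On the shape of the path: the blind forecast that the path would run in one stage holds: the path has a single stage.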